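The reaction as drawn is `c1(ccc(nc1)NC(=O)C)/[CH:9]=[CH:3]/C(N1C[C@H](c2ccccn2)CC1)=O.[CH:5]1C[CH:7]=[CH:2][CH:1]=1>>[C@@H:7]12[C@@H:3](C(=O)N3C[C@H](c4ccccn4)CC3)[C@H:9](c3cnc(cc3)NC(C)=O)[C@H:5](C2)[CH:1]=[CH:2]1`. In the substrate, C9 and C3 are the two carbons of the alkene. C9 carries the pyridine ring with its acetamido group, and C3 carries the amide carbonyl. In the cyclopentadiene, C5 and C1 share one double bond, C2 and C7 share the other, and a methylene group joins C5 to C7. In the product, C9-C5 and C3-C7 are new bonds. C9-C3, C5-C1 and C2-C7 each drop to a single bond, while C1-C2 rises to a double bond. In kind, the step is a Diels-Alder reaction.

The forecaster was shown the drawings, the changing bonds, the method and what was asked, but no number. The forecaster reasoned that the cyclopentadiene would be a reactive diene with its ends locked close together. The forecaster judged the alkene to be only moderately activated, because nitrogen donation would reduce the demand of the amide carbonyl. It thought that conjugation of the alkene with the pyridine ring would be partly given up at the saddle point. It argued that the substituents at both alkene carbons would add cost. It assumed that contact between the partners would be partly lost at the saddle point. The forecaster expected a barrier somewhat above that of a simple acrylate in the gas phase without a catalyst.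

It reasoned that the amide would make C9 the electrophilic end, because bonding there would push negative charge onto C3 and the carbonyl could accept it. Attack at C3 would place charge at the ring-bearing carbon, where the ring would stabilize it poorly. So C9-C5 should be the shorter forming bond at the saddle point, and C3-C7 should be the longer one. The weak acceptor and the aryl group at C9 should keep the difference moderate.

The neural network potential OrbMol v2 gave the energies and structures. The potential approximates ωB97M-V with def2-TZVPD. Energies and geometries both include a correction from a small network trained on similar steps at the potential's target DFT level. The scale is gas-phase electronic energy, from the complex of both partners. For the height of the step, the calculation arrives at a 20.5 kcal/mol barrier. The blind forecast of 22.0 kcal/mol for the barrier came out 1.5 kcal/mol too high. The energy balance of the step comes to a reaction energy of -18.6 kcal/mol, between the two end minima. The start is one located arrangement of the partners, in one conformer, which need not be the lowest.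

Wiberg bond orders and charges are those of GFN2-xTB. The new bonds carry a C9-C5 bond order of 0.35 at the transition state and a C3-C7 bond order of 0.31. Within the cyclopentadiene, the computed values are a C5-C1 bond order of 1.45, a C2-C7 bond order of 1.46 and a C1-C2 bond order of 1.41. The alkene of the substrate shows a C9-C3 bond order of 1.42.

For comparison, the two new bonds measure C9-C5 at 1.57 Å at the path's product end and C3-C7 at 1.57 Å in the path's last minimum. Of the forming bonds, the calculation places C9-C5 at 2.14 Å in the transition structure. The guess of 2.13 Å for C9-C5 proved 0.01 Å too short. For its partner, the optimised geometry has C3-C7 measuring 2.24 Å at the saddle. The guess of 2.38 Å for C3-C7 lay 0.14 Å too long. The carbonyl group on the alkene lies under the diene (endo), and the other approach is not told here.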